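`CC[N+:5](=[CH2:7])[O-:2].FC(F)(F)[C:8]#[CH:3]`

Draw the two nitrones side by side and they differ in one place: the group on N5. The ethyl member starts from `[CH2:7]=[N+:5]([O-:2])CC`, the phenyl member from `[CH2:7]=[N+:5]([O-:2])c1ccccc1`, and both meet the same alkyne, `[CH:3]#[C:8]C(F)(F)F`, which carries a trifluoromethyl group on C8 and a hydrogen on C3. N5 makes no new bond of its own, but it stands right next to the two nitrone atoms that do: C7 and O2. Two bonds form, C7-C3 and O2-C8, and they close a ring of five atoms. C7-N5 drops to a single bond, and the triple bond C3-C8 ends up a double bond.

The forecaster pictured the ethyl group as a plain inductive donor that would help the nitrone give up electron density. The forecaster reasoned that phenyl on N5 would conjugate with the nitrone in the flat reactant. That conjugation should steady the reactant and leave C7 and O2 less nucleophilic. The forecaster argued that part of the conjugation would be lost on the way to the transition state, at an added cost. The forecaster concluded that the ethyl member would have the lower barrier, and it guessed a size for the gap between the two.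

The level is ωB97M-V/def2-TZVP//B3LYP-D3(BJ)/def2-SVP in the gas phase and the energies are given in electronic energy, unless something else is named; a barrier is counted from the separated molecules. Now the order of the two barriers. The blind forecast that the ethyl member would have the lower barrier does not hold: the barrier in electronic energy above the separated molecules at ωB97M-V/def2-TZVP//B3LYP-D3(BJ)/def2-SVP in the gas phase for the phenyl member, 5.5 kcal/mol, is lower than that for the ethyl member, 8.6 kcal/mol. On the size of the gap, the blind forecast of 2.0 kcal/mol for the gap by which the ethyl member would lie below the other, both barriers taken in electronic energy above the separated molecules at ωB97M-V/def2-TZVP//B3LYP-D3(BJ)/def2-SVP in the gas phase, came out 5.1 kcal/mol too large. With phenyl in place of ethyl on N5, the barrier in electronic energy above the separated molecules at ωB97M-V/def2-TZVP//B3LYP-D3(BJ)/def2-SVP in the gas phase of the phenyl member lies 3.1 kcal/mol below that of the ethyl member.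

Next come the transition states themselves, each with the reacting atoms in a ring of five. With a changed group on N5, the bonds to look at are C7-C3 and O2-C8, the two that start from the atoms bonded to N5. By bond order is meant the Wiberg bond order in the IAO basis, at B3LYP-D3(BJ)/def2-SVP. The two members are about the same in the mean share of their change in bond order that the two forming bonds have made, the share of its change in bond order that C7-C3 has made, the share of its change in bond order that O2-C8 has made and the synchronicity, all at the transition state. Along the path, the transition state is early in both members.

The step ends at the ring products, `CC[N:5]1[CH2:7][CH:3]=[C:8](C(F)(F)F)[O:2]1` for ethyl and `FC(F)(F)[C:8]1=[CH:3][CH2:7][N:5](c2ccccc2)[O:2]1` for phenyl, each with the trifluoromethyl group on C8 beside O2 and a double bond between C3 and C8. Both still carry their group on N5, now a ring atom between O2 and C7. The reaction energy in electronic energy between the separate, relaxed molecules of the two sides at ωB97M-V/def2-TZVP//B3LYP-D3(BJ)/def2-SVP in the gas phase for the ethyl member, -54.2 kcal/mol, is higher than that for the phenyl member, -57.9 kcal/mol.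

A last comparison stays with the barriers. The barrier in electronic energy above the separated molecules at B3LYP-D3(BJ)/def2-SVP in the gas phase for the phenyl member, 0.3 kcal/mol, is lower than that for the ethyl member, 3.3 kcal/mol.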